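Notes on one step, told forecast first. Start with what the forecaster could see: the structures, the bonds that change, the level, the medium and what was asked. It could see no number of the calculation. The step as drawn is `[CH:8]#[N+:5][S-:1].CO[C:4]1=[CH:9]CCCC1=O>>CO[C@@:4]12C(=O)CCC[C@@H:9]1[CH:8]=[N:5][S:1]2`.

The step drawn here, read from left to right, is a 1,3-dipolar cycloaddition of a nitrile sulfide to an alkene.

Partner A is `[CH:8]#[N+:5][S-:1]`, which bears S1, N5 and C8, and partner B is `CO[C:4]1=[CH:9]CCCC1=O`, which bears C4 and C9.

Reading the drawing: in partner A, C8 carries one hydrogen and a triple bond to N5, and N5 carries S1, with the formal positive charge on N5 and the formal negative charge on S1. Partner B is a six-membered ring. C4 bears the methoxy group and stands next to the ketone carbon, and C9 is the other end of the ring double bond. Two bonds form, C8-C9 and S1-C4. C9-C4 drops to a single bond, and C8-N5 drops to a double bond. The product is drawn with a five-membered ring fused to the six-membered one.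

The forecaster mistook C8 for the nucleophilic end of partner A; in a nitrile sulfide that end is the sulfur. It thought C9 electron poor through conjugation with the ketone. It expected C8-C9 to lead at the transition state. It expected S1-C4 to lag, because it wrongly took sulfur for the less nucleophilic end and because C4 would become tetrasubstituted in the product. It reasoned that a soft sulfur-carbon bond could stay stretched and still give useful stabilization. For the barrier, a reactive dipole and an activated alkene were expected to help. The cost of building a quaternary centre at C4 and the lost conjugation of alkene and ketone were expected to work against them. It guessed a value for each of the two distances and for the barrier. The forecaster concluded that one advanced bond and one long bond would make a central transition state.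

Now the calculation. The saddle point has a single imaginary frequency of 320i cm-1. The optimised structure has a C8-C9 distance of 2.22 Å at the transition state; the forecast of 2.20 Å for C8-C9 is 0.02 Å shorter than the calculated value and counts as a hit. The sulfur end of the dipole stands with an S1-C4 distance of 3.13 Å. The forecast of 2.65 Å for S1-C4 is 0.48 Å shorter than the calculated value. For scale, the finished ring has a C8-C9 distance of 1.52 Å at the product end of the path and an S1-C4 distance of 1.90 Å.

Before the bonds get read, charges are IAO charges and bond orders are Wiberg bond orders in the IAO basis, at B3LYP-D3(BJ)/def2-SVP. The two forming bonds carry a bond order of 0.28 for C8-C9 at the transition state and a bond order of 0.11 for S1-C4. The bonds inherited from the partners carry a bond order of 2.25 for C8-N5 and a bond order of 1.49 for C9-C4. C8-C9 stands at 28% of its change in bond order, and S1-C4 stands at 12% of its change in bond order. On average the two forming bonds stand at 20% of their change in bond order. The blind forecast that the transition state would be central does not hold: this is an early transition state.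

On the sequence, C8-C9 is further along than S1-C4 at the transition state, and the path runs in one stage. The motion at the saddle point tells the same way: of the stretching of the two forming bonds in the imaginary mode, C8-C9 makes up 92%.

Next, the electrons. Partner A has taken up 0.04 e of charge at the transition state, and partner B has given up 0.04 e of charge at the transition state. Partner A has the HOMO of partner A at -6.3 eV at B3LYP-D3(BJ)/def2-SVP and the LUMO of partner A at -0.7 eV at B3LYP-D3(BJ)/def2-SVP. Partner B has the HOMO of partner B at -6.4 eV at B3LYP-D3(BJ)/def2-SVP and the LUMO of partner B at -1.5 eV at B3LYP-D3(BJ)/def2-SVP. Pairing those up, the gap from the HOMO of partner A to the LUMO of partner B at B3LYP-D3(BJ)/def2-SVP, 4.7 eV, is smaller than the gap from the HOMO of partner B to the LUMO of partner A at B3LYP-D3(BJ)/def2-SVP, 5.8 eV.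

Then the energies, where unless something else is named, an energy here is an electronic energy at ωB97M-V/def2-TZVP on geometries from B3LYP-D3(BJ)/def2-SVP in the gas phase, and a barrier is counted from the complex of the two partners. Bending each partner into its saddle-point shape has a price: the electronic distortion energy of partner A at B3LYP-D3(BJ)/def2-SVP in the gas phase, 9.8 kcal/mol, is larger than that of partner B, 5.5 kcal/mol. Against those prices stands an electronic interaction energy of -14.9 kcal/mol between the two distorted partners at the transition state at B3LYP-D3(BJ)/def2-SVP in the gas phase. The step as a whole carries a -44.2 kcal/mol reaction energy in electronic energy between the minima at the two ends of the path at ωB97M-V/def2-TZVP//B3LYP-D3(BJ)/def2-SVP in the gas phase. The climb itself comes out as a barrier of 11.9 kcal/mol in electronic energy above the complex of the two partners at ωB97M-V/def2-TZVP//B3LYP-D3(BJ)/def2-SVP in the gas phase. The blind forecast of 13.0 kcal/mol for the barrier in electronic energy above the complex of the two partners at ωB97M-V/def2-TZVP//B3LYP-D3(BJ)/def2-SVP in the gas phase lies 1.1 kcal/mol over the calculated value and counts as a hit.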